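How high is the barrier for this step? That is what I want from these notes, but the drawing comes first.

`[Ru:2]<-1([Cl])([Cl])(<-[CH2:4]=[CH:3]1C[C@@H]1[C@H](O)[C@H](O[C@H]1n1c(=O)[nH]c(cc1)=O)CO)(<-[C]1N(CCN1c1c(C)cc(cc1C)C)c1c(cc(cc1C)C)C)=[CH:1]C>>[Ru:2]1([C@H:1](C)[CH2:4][C@H:3]1C[C@H]1[C@@H](O[C@H](CO)[C@H]1O)n1ccc([nH]c1=O)=O)([Cl])([Cl])<-[C]1N(CCN1c1c(cc(C)cc1C)C)c1c(cc(cc1C)C)C`

A neural network potential named OrbMol v2 gave both energies and geometries; OrbMol v2 was fitted to ωB97M-V/def2-TZVPD, and a small network taught at that level on similar steps corrected energies and geometries alike.

Now the atoms. Ru2 is the centre of everything here. C1 is double-bonded to Ru2 and carries a methyl group, and C3 and C4 make up the alkene that sits on Ru2. The ligands on Ru2 at the start include a dimesityl imidazolidinylidene carbene and two chloride ligands. C4 is a terminal methylene carbon. C3 carries a further methylene carbon, and that link leads into a five-membered sugar ring with one ring oxygen. Around that ring I can read a hydroxyl group, a hydroxymethyl group and a uracil attached through nitrogen. This whole nucleoside part comes through to the end drawing with the same connections, and the action stays with C1, Ru2, C3 and C4.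

What happens here is the closure of a four-membered ring from a ruthenium carbene and a bound alkene. As drawn, C1-C4 forms; the side-on hold of the alkene gives way to a bond from C3 to Ru2. In the end drawing the ring runs through Ru2, C1, C4 and C3, with the methyl group on C1 and the nucleoside arm on C3.

The drawing leaves several things open. Which spin state applies? Does C4 keep any contact with the metal? How far apart are C1 and C4 at the top of the barrier? What happens to the links that already exist, and to the angle at Ru2?

The complex was taken as a singlet throughout. The drawing leaves it out, but at the end C4 is in contact with Ru2. C1-C4 goes from 2.12 Å at the top of the barrier to 1.58 Å in the final form. At the top of the barrier Ru2-C3 is 2.13 Å, in the final form 1.94 Å. Ru2-C4 passes from 2.27 Å at the top of the barrier to 2.21 Å in the final form.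

Next come the links present from the start. C3-C4 is 1.36 Å in the starting form, 1.41 Å at the top of the barrier and 1.58 Å in the final form. Ru2-C1 moves from 1.82 Å in the starting form to 1.84 Å at the top of the barrier and to 1.96 Å in the final form. The angle C1-Ru2-C3 reads 97° at the top of the barrier, against 106° in the starting form and 88° in the final form.

Back to the opening question.

Gas-phase electronic energy is meant, counted from the first minimum. The step has to climb a 1.2 kcal/mol barrier. The barrier rests on one starting conformer. The second minimum sits 5.1 kcal/mol below the first. The electronic energies hold no zero-point energy. In one direction, forward or back, the barrier is near the method's error.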